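What the forecaster had in hand: the structures, the bonds that change, the level and the medium. What it did not have: any number from the calculation.

The step as drawn: `c1csc([CH:8]=[CH2:10])c1.Clc1ccc([C:5](=[O:4])[O:2][OH:7])cc1>>c1csc([C@H:8]2[CH2:10][O:7]2)c1.Clc1ccc([C:5]([OH:4])=[O:2])cc1`. The step drawn here, read from left to right, is an epoxidation of an alkene by a peracid (the Prilezhaev reaction). Partner A is `[CH2:10]=[CH:8]c1cccs1`, which bears C8 and C10, and partner B is `[O:4]=[C:5]([O:2][OH:7])c1ccc(Cl)cc1`, which bears O2, O4, C5, O7 and H7.

Reading the labels: C8 bears the thiophene ring and C10 is the methylene end of the double bond. O7 is the outer oxygen of the peroxy group, bonded to O2 and H7, and O4 is the carbonyl oxygen on C5. Three bonds form: C10-O7, C8-O7 and H7-O4. Two break: O7-H7 and O7-O2. So O7 crosses to the alkene and H7 crosses to O4. In the drawing C10-C8 drops to a single bond, O2-C5 rises to a double bond and C5-O4 drops to a single bond.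

The forecaster reasoned that the thiophene ring on C8 would make the alkene a stronger nucleophile and lower the barrier. It expected the chlorine on partner B to trim the barrier a little further. The forecaster judged that a strongly exothermic oxygen transfer should have an early transition state. At that point the new carbon-oxygen bonds should still be long and O7 should lean toward C10. The forecaster pictured H7 on its way to O4 but still closer to O7. It guessed one figure for the barrier above the complex and one length each for C10-O7 and H7-O4.

Now the calculation, bond by bond at the saddle point. The methylene end shows C10-O7 at 1.96 Å at the transition state. The forecast of 2.05 Å for C10-O7 came out 0.09 Å too long, which counts as a hit. The same bond then has C10-O7 at 1.43 Å at the product end of the path. Across the alkene there is C8-O7 at 2.38 Å at the transition state, and the same bond then has C8-O7 at 1.45 Å at the product end of the path. On the hydrogen side the optimised structure has H7-O4 at 1.69 Å at the transition state. The forecast of 1.55 Å for H7-O4 came out 0.14 Å too short. The bond that H7 is leaving goes from O7-H7 at 0.99 Å at the reactant end of the path to O7-H7 at 1.00 Å at the transition state. The peroxy link goes from O7-O2 at 1.42 Å at the reactant end of the path to O7-O2 at 1.81 Å at the transition state.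

Now the energies: barriers are counted from the complex of the two partners; unless something else is named they are given in electronic energy with zero-point energy, in the gas phase, at PBE0-D3(BJ)/def2-SVP//B3LYP-D3(BJ)/def2-SVP. For the whole step the calculation gives a reaction energy in electronic energy with zero-point energy between the minima at the two ends of the path at PBE0-D3(BJ)/def2-SVP//B3LYP-D3(BJ)/def2-SVP in the gas phase that comes to -52.6 kcal/mol. Two heights for the climb. One is a 10.4 kcal/mol barrier in electronic energy above the separated molecules at B3LYP-D3(BJ)/def2-SVP in the gas phase. The other is a 23.1 kcal/mol barrier in electronic energy with zero-point energy above the complex of the two partners at PBE0-D3(BJ)/def2-SVP//B3LYP-D3(BJ)/def2-SVP in the gas phase. The blind forecast of 13.5 kcal/mol for the barrier in electronic energy with zero-point energy above the complex of the two partners at PBE0-D3(BJ)/def2-SVP//B3LYP-D3(BJ)/def2-SVP in the gas phase came out 9.6 kcal/mol too low.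

What does each partner pay for the shape it takes at the saddle point? The electronic distortion energy of partner B at B3LYP-D3(BJ)/def2-SVP in the gas phase, 23.9 kcal/mol, is larger than that of partner A, 2.1 kcal/mol. Set against that cost stands an electronic interaction energy of -15.7 kcal/mol between the two distorted partners at the transition state at B3LYP-D3(BJ)/def2-SVP in the gas phase.

Definitions for the rest of these notes: charges are IAO charges and bond orders are Wiberg bond orders in the IAO basis, at B3LYP-D3(BJ)/def2-SVP. Charge moves between the partners as well. Partner A has given up 0.32 e of charge at the transition state, and partner B has taken up 0.32 e of charge at the transition state. At the carboxyl end of the peroxy link the path has -0.16 e on O2 at the reactant end of the path and then -0.33 e on O2 at the transition state.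

How far has each bond come? C10-O7 has covered 40% of the way to its product bond order, and O7-O2 has covered 46% of the way to its product bond order. C8-O7 has covered 17% of the way to its product bond order. H7-O4 has covered 8% of the way to its product bond order, and O7-H7 has covered 6% of the way to its product bond order. As for the sequence, along the path C10-O7 changes before C8-O7, and along the path H7-O4 lags behind O7-O2. For the hydrogen, along the path H7-O4 and O7-H7 change together.

The saddle point has a single imaginary frequency of 462i cm-1. In that motion, C10-O7 makes up 48% of the stretching of the several forming and breaking bonds in the imaginary mode, and O7-O2 makes up 33% of the stretching of the several forming and breaking bonds in the imaginary mode. The path runs in two stages through a single transition state, with no minimum between them.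

And the step as a whole? On average the several forming and breaking bonds stand at 23% of their change in bond order at the transition state, and the saddle point has a synchronicity of 0.59 at the transition state. The blind forecast that the transition state would be early holds: this is an early transition state.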